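In `CC(=O)C[C@:3]1([Cl:8])[N:7]=[N:6]1>>CC(=O)C[C:3][Cl:8].[N:7]#[N:6]` the bonds that have to be broken are C3-N7 and C3-N6, and no bond between two separate atoms has to be made. The step drawn here, read from left to right, is a loss of dinitrogen from a diazirine to a carbene. The reactant, `CC(=O)C[C:3]1([Cl:8])[N:7]=[N:6]1`, is a molecule with one ring and one side chain. The ring has three members: the carbon C3 and the two nitrogens N6 and N7. N6 and N7 are joined to each other by a double bond, and each of them has a single bond to C3. Neither nitrogen carries anything else. C3 is the only ring atom with substituents, and it has two of them: the chlorine Cl8 and a methylene group. That methylene group leads on to a ketone carbonyl, whose carbon also carries a methyl group. So C3 has four single bonds as drawn, two inside the ring and two out of it. The ketone stands one carbon away from C3, and as drawn it is untouched: its carbon-oxygen double bond, its methyl group and the methylene group appear unaltered on the right-hand side. Cutting C3-N7 and C3-N6 opens the ring and takes both nitrogens away from the carbon skeleton as one unit. On the right are two molecules. One is dinitrogen, `[N:7]#[N:6]`, in which N7 and N6 are held by a triple bond and carry nothing else. The other is the carbene `CC(=O)C[C:3][Cl:8]`, whose C3 now bears only Cl8 and the methylene group. In this class one molecule passes through the saddle point; level, geometries and harmonic frequencies: B3LYP-D3(BJ)/def2-SVP, gas phase; both barriers count from the reactant at its lowest located minimum. Added here is the change in zero-point energy, the energy that a molecule's vibrations keep even at absolute zero. The barrier goes from 35.6 kcal/mol in electronic energy to 33.1 kcal/mol with zero-point energy: by -2.5 kcal/mol. In the 53 reactions counted for this class the median correction is -2.0 kcal/mol, four in five from -2.4 kcal/mol to -1.7 kcal/mol. Among these reactions a correction of -2.0 kcal/mol brought the electronic barrier to the one with zero-point energy, within a margin of 0.4 kcal/mol, in at least four cases in five. Here: 33.6 kcal/mol with the median correction, 33.1 kcal/mol by the calculation: 0.5 kcal/mol apart, outside the margin.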